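`CCn1c(=O)oc(=O)c2c[c:2]([I:3])ccc21.[Cu:1]<-1([N:4]2C(CCC2)=O)<-[n]2c(cc(C(C)(C)C)cc2)-c2cc(cc[n]21)C(C)(C)C`

The bonds in question lie at Cu1, C2 and I3, where an iodinated isatoic anhydride meets a copper complex: `CCn1c(=O)oc(=O)c2c[c:2]([I:3])ccc21.[Cu:1]<-1([N:4]2C(CCC2)=O)<-[n]2c(cc(C(C)(C)C)cc2)-c2cc(cc[n]21)C(C)(C)C>>[Cu:1]<-1([N:4]2CCCC2=O)([I:3])(<-[n]2c(-c3[n]1ccc(c3)C(C)(C)C)cc(C(C)(C)C)cc2)[c:2]1cc2c(=O)oc(=O)n(c2cc1)CC`. By the drawing, Cu1-C2 and Cu1-I3 form, and C2-I3 breaks. The step is the cleavage of an aryl-halogen bond at a neutral copper complex, an oxidative addition. Arrows in the drawing mark ligands that give both electrons of the bond. Behind both energies and geometries stands the neural network potential OrbMol v2. In the starting complex Cu1 bears di-tert-butylbipyridine and a deprotonated pyrrolidinone. The pyrrolidinone holds Cu1 through N4, the ring nitrogen beside its carbonyl carbon, and each pyridine ring of the bipyridine bears a tert-butyl group. C2 and I3 are the atoms that move onto the metal. C2 belongs to a benzene ring fused to the anhydride ring, in which a ring oxygen stands between carbonyl carbons and the ring nitrogen bears an ethyl group. At the finish Cu1 carries C2, I3, N4 and the bipyridine nitrogens together.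

How do the partners stand before the step begins? At the start the two molecules lie together as a single complex. At the start the aryl halide lies beside the complex and is not bound to Cu1, so the barrier holds its whole approach. Which spin state do the computed structures take? All three points were computed with paired spins, as a singlet. Where does this step stand in the chemistry around it? This is a single step of the cycle, from a complex treated as formed.

How far does C2-I3 stretch, and how firmly is the metal attached to C2 and I3 along the way? C2-I3 runs from 2.09 Å at the outset to 2.42 Å at the top and to 3.03 Å at the finish. Cu1-C2 is 2.03 Å at the top and 1.90 Å at the finish. Cu1-I3 is 2.53 Å at the top and 2.49 Å at the finish. At the top Cu1-N4 is 1.98 Å, at the finish 1.90 Å. What happens to the angles at Cu1? The angle C2-Cu1-I3 is 63° at the top and 86° at the finish. The angle N4-Cu1-C2 is 93° at the top and 85° at the finish.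

What does the climb cost, and where does the step end? OrbMol v2 was fitted to ωB97M-V/def2-TZVPD; a small network trained at that level on like steps corrected its electronic energies. The electronic energies hold no zero-point energy. Numbers mean gas-phase electronic energy, counted from the starting minimum, unless said otherwise. This step has an activation barrier of 31.0 kcal/mol in electronic energy. The start is one located arrangement of the partners, in one conformer, which need not be the lowest. The step ends 25.2 kcal/mol above its start in electronic energy. The finish faces 5.8 kcal/mol in electronic energy for the reverse step. The step carries 29.9 kcal/mol as the free energy of activation at 298 K and one atmosphere (low modes after Grimme). In free energy at 298 K the end lies at 23.2 kcal/mol against the start. Thermal terms were taken from the potential without the correction. One nitrogen of the chelating ligand is held only loosely by copper once this step has ended.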